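In `Cc1cn[c:2]([O:6]/[CH:3]=[N:1]/C)nc1>>Cc1cn[c:2]([N:1](C)[CH:3]=[O:6])nc1`, C2-N1 forms. C2-O6 breaks. The step drawn here, read from left to right, is a Chapman rearrangement. The reactant `C/[N:1]=[CH:3]/[O:6][c:2]1ncc(C)cn1` has a six-membered pyrimidine ring, and C2 is the ring carbon that stands between the two ring nitrogens. A methyl group stands on the ring carbon opposite C2, and each of the two remaining ring carbons carries a hydrogen. Neither ring nitrogen has a label, and no bond of the ring is on the list of changes. Outside the ring, C2 carries O6, and O6 is joined by a single bond to C3. C3 carries one hydrogen and a double bond to N1, and N1 carries a methyl group. The side chain therefore runs from C2 through O6 and C3 to N1, a line of four atoms counted from the ring carbon, and the new bond joins the two ends of that line. Two further bonds change within the chain. O6-C3 rises to a double bond, and C3-N1 drops to a single bond. The molecule gains and loses no atom, and no atom in either drawn structure has a formal charge. In the product `Cc1cn[c:2]([N:1](C)[CH:3]=[O:6])nc1`, N1 is a formamide nitrogen: it bears the pyrimidine ring through the new C2-N1 bond, its methyl group and C3, while C3 bears its hydrogen and O6 as a carbonyl oxygen. Geometries from B3LYP-D3(BJ)/def2-SVP; on them electronic energies in the gas phase, barriers from the reactant at its lowest located minimum. 35.3 kcal/mol at B3LYP-D3(BJ)/def2-SVP, 36.8 kcal/mol at ωB97M-V/def2-TZVP: this step's barrier moves by +1.5 kcal/mol between the two. Among the 102 steps of its class computed alike the median move is +0.3 kcal/mol; between -0.8 kcal/mol and +1.2 kcal/mol lie eight of ten: this step lies over the upper end of that span. A small median move, +0.3 kcal/mol: on a next step of this class computed alike allow for 1.1 kcal/mol around the barrier at B3LYP-D3(BJ)/def2-SVP with the median added: so near the sum came to the barrier at ωB97M-V/def2-TZVP in eight of ten or more of these steps. On this step itself 35.3 kcal/mol with the median added gives 35.6 kcal/mol, 1.2 kcal/mol from the 36.8 kcal/mol at ωB97M-V/def2-TZVP: outside that allowance.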